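The bonds to make in `[CH:4]#[N+:9][CH2-:2].CC(=O)OC[C:3]1=[CH:5]CCC1>>CC(=O)OC[C@@:3]12CCC[C@@H:5]1[CH2:2][N:9]=[CH:4]2` are C4-C3 and C2-C5, and C3-C5 drops to a single bond. The step drawn here, read from left to right, is a 1,3-dipolar cycloaddition of a nitrile ylide to an alkene. The ylide `[CH:4]#[N+:9][CH2-:2]` is a chain of three atoms: C4 carries one hydrogen and a triple bond to N9, N9 carries the formal positive charge, and C2 is a methylene end with the formal negative charge. The alkene `CC(=O)OC[C:3]1=[CH:5]CCC1` is a cyclopentene with its double bond between C3 and C5. C3 is the substituted ring carbon: beyond its ring bonds it carries a methylene joined to the oxygen of an acetate ester. C5 carries one hydrogen. C4, the ylide end with the hydrogen, bonds to C3, the carbon with the ester arm, and the methylene end C2 bonds to C5. The product `CC(=O)OC[C@:3]12[CH:4]=[N:9][CH2:2][C@H:5]1CCC2` has a new five-membered ring of C3, C4, N9, C2 and C5, fused to the carbocycle along C3-C5, with a carbon-nitrogen double bond between C4 and N9. C3 now bears four carbons, and C5 bears C2 and one hydrogen. Gas phase, electronic energies, barriers from the separated molecules; the geometries come from B3LYP-D3(BJ)/def2-SVP. The barrier of this step: 8.3 kcal/mol at M06-2X/def2-TZVP; 7.8 kcal/mol at ωB97M-V/def2-TZVP; the move, -0.5 kcal/mol. For that change the class's median is -0.2 kcal/mol over 250 steps computed alike; eight of ten lie between -0.5 kcal/mol and +0.1 kcal/mol; this step lies at the lower edge of that span. In the median the class hardly moves, by -0.2 kcal/mol: what matters is the allowance; the ωB97M-V/def2-TZVP barrier of a next step computed alike is estimated from its M06-2X/def2-TZVP barrier by adding the class's median, and 0.3 kcal/mol is the allowance: for eight of ten or more of the counted steps the allowance was enough. The bare distance between this step's two barriers is 0.5 kcal/mol; with the median added the sum reads 8.1 kcal/mol and misses by 0.3 kcal/mol: within the allowance. This step is one of the 250 steps counted.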